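In `COC[C:2]#[N+:5][S-:9].C[C:1](c1c(F)c(F)c(F)c(F)c1F)=[O:6]>>COC[C:2]1=[N:5][S:9][C@:1](C)(c2c(F)c(F)c(F)c(F)c2F)[O:6]1` you have two bonds to make, C2-O6 and S9-C1. As drawn, from left to right, this step is a 1,3-dipolar cycloaddition of a nitrile sulfide to a carbonyl group. What is the molecule on the left? It is a chain of three atoms, C2, N5 and S9: C2 is triple-bonded to N5, N5 carries a formal positive charge, and S9, at the end of the chain, carries a formal negative charge. C2 also bears a methoxymethyl group. And its partner? That is a ketone: C1 is double-bonded to O6, and C1 carries a methyl group and a pentafluorophenyl ring, a benzene ring with fluorine on each of its five free positions. Now look at the right side. You find one molecule with a five-membered ring, which you read as C2, N5, S9, C1, O6 and back to C2. Is any bond cut outright? None is. O6-C1 drops to a single bond, and C2-N5, a triple bond on the left, is a double bond in the ring. What has become of the formal charges on N5 and S9? The product is drawn with none. C2 in the ring has three neighbours: N5, O6 and the methoxymethyl group. C1 has four different neighbours, namely O6, S9, the methyl group and the fluorinated ring, and the drawing gives it one definite configuration. The geometries come from B3LYP-D3(BJ)/def2-SVP and stay the same at both levels; each reaction energy is taken between the separate, relaxed molecules of the two sides; the comparison is of electronic energies in the gas phase. This step's reaction energy is -31.3 kcal/mol at B3LYP-D3(BJ)/def2-SVP and -26.7 kcal/mol at B3LYP-D3(BJ)/def2-TZVP: a shift of +4.6 kcal/mol. Within the class, over 67 counted steps, the median shift is +3.0 kcal/mol, with eight of ten between +2.2 kcal/mol and +3.8 kcal/mol; this step, one of those counted, lies over that span. On a further step of the class, the class's rule gives that step's reaction energy at B3LYP-D3(BJ)/def2-TZVP as the one at B3LYP-D3(BJ)/def2-SVP plus 3.0 kcal/mol, allowing 0.8 kcal/mol (how far that span reaches from its median); that margin is on the change of level alone. Worked on this step, -31.3 kcal/mol plus 3.0 kcal/mol makes -28.3 kcal/mol; the calculation at B3LYP-D3(BJ)/def2-TZVP has -26.7 kcal/mol; the two values lie 1.6 kcal/mol apart, outside the margin; the rule aside, 4.6 kcal/mol separates the value at B3LYP-D3(BJ)/def2-SVP from the value at B3LYP-D3(BJ)/def2-TZVP. With the geometries unchanged, a better level, ωB97M-V/def2-TZVP, gives this step a reaction energy of -37.9 kcal/mol.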